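`C[SiH:2](C)[C@@H:5]1[CH:4]=[CH:3][CH:9]=[C:7]1C(F)(F)F`

Si2-C4 forms and Si2-C5 breaks, and with that the dimethylsilyl group passes from ring carbon C5 to ring carbon C4. The starting material is `C[SiH:2](C)[C@@H:5]1[CH:4]=[CH:3][CH:9]=[C:7]1C(F)(F)F`, a cyclopentadiene. Its ring holds five carbons: four of them sit in two double bonds and the fifth is saturated. That saturated carbon is C5, and it carries one hydrogen and the dimethylsilyl group. The silicon, Si2, carries two methyl groups and one hydrogen besides its bond to the ring. Walking round the ring from C5, the atoms come in the order C4, C3, C9, C7, and C7 is bonded back to C5. C7 bears the trifluoromethyl group. C4, C3 and C9 each bear one hydrogen. So C5 has two ring neighbours: C7 with the trifluoromethyl group and C4 with a hydrogen. The silicon goes to C4, the neighbour that bears the hydrogen.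

The double bonds of the ring reorganise in the same step. C5-C7 rises to a double bond and C3-C9 rises to a double bond, while C4-C3 drops to a single bond and C9-C7 drops to a single bond. The ring itself stays intact, with all five carbons in their old order.

The product is `C[SiH:2](C)[C@H:4]1[CH:5]=[C:7](C(F)(F)F)[CH:9]=[CH:3]1`, again a cyclopentadiene and an isomer of the starting material. Its saturated carbon is now C4, which carries the dimethylsilyl group and its one hydrogen. The silicon keeps its two methyl groups and its hydrogen. C5 is now an alkene carbon bearing its one hydrogen. The trifluoromethyl group stays on C7, and C5 now stands between C7 and the silylated carbon C4. C3 and C9 keep their hydrogens. Both structures are drawn with a defined configuration at the saturated ring carbon, and both are neutral.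

For this reaction's class there is a card, counted over 43 reactions that we computed ourselves; as drawn, each is a [1,5]-sigmatropic shift of a silyl group around a cyclopentadiene ring, and each has a path that joins its two ends; all of them are computed here along the path that moves the silyl group from the saturated ring carbon to the neighbouring ring carbon on the side away from the ring's other group, and start from a 5-(dimethylsilyl)cyclopentadiene with a group at position 1, a 5-silylcyclopentadiene with a group at position 1 or a 5-(trimethylsilyl)cyclopentadiene with a group at position 1. At ωB97M-V/def2-TZVP//B3LYP-D3(BJ)/def2-SVP in the gas phase, all energies are electronic; a barrier counts from the minimum at the reactant end of the path. The card's median barrier is 12.8 kcal/mol, and eight of ten of its barriers lie between 12.3 kcal/mol and 14.3 kcal/mol. The card's test on itself: each member is left out in turn and given the median of the others; the mean absolute error is 0.7 kcal/mol, and 91% of the estimates lie within two kcal/mol. Made without this reaction, the estimate is 12.8 kcal/mol. Its calculated barrier is 12.5 kcal/mol. This barrier lies inside the span in which eight of ten of the card's barriers lie. The estimate is 0.3 kcal/mol too high; this miss is smaller than the card's mean error, 0.7 kcal/mol. At the saddle point, Si2-C4 measures 2.14 Å to 2.20 Å in eight of ten of the card's reactions, 2.15 Å by the card's estimate and 2.20 Å in the calculation; Si2-C5 measures 2.14 Å to 2.19 Å in eight of ten of the card's reactions, 2.16 Å by the card's estimate and 2.22 Å in the calculation. By how far its bonds have changed, this is a central transition state.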